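Take the drawing as it stands: `C[C@H:5]([O:6][CH:7]=[CH2:2])[C:8]#[C:9]Oc1ccccc1>>C[CH:5]=[C:8]=[C:9](Oc1ccccc1)[CH2:2][CH:7]=[O:6]`. C5 carries a methyl group and a hydrogen, and it sits between O6 and the alkyne carbon C8. At the far end of the triple bond, C9 carries a phenoxy group. On the other side of O6 stands a vinyl unit, C7 with its terminal methylene C2.

What has to change? C2-C9 forms and O6-C5 breaks. C7-O6 rises to a double bond, and C2-C7 drops to a single bond. C5-C8 rises to a double bond, and C8-C9 drops to a double bond. You end with an aldehyde at C7 and an allene running over C5, C8 and C9. At the transition state the reacting atoms form a ring of six atoms. The step drawn here, read from left to right, is a propargyl Claisen-type [3,3]-sigmatropic rearrangement to an allene. In the computed transition state, the group on the carbon losing its bond to oxygen is pseudo-equatorial: seen along the breaking bond, it lies farther than that carbon's hydrogen from the carbon beyond the oxygen; the pseudo-axial arrangement was not computed, so this barrier is that of the pseudo-equatorial arrangement alone and is not shown to be the reaction's lowest.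

How high should this climb be? The forecaster reasoned that the methyl group on C5 would ease the cleavage of the carbon-oxygen bond and take a little off the barrier. It reasoned that the phenoxy oxygen would make C9 a poor partner for C2, and that this would add a little. It expected the same oxygen to stabilise the new centre once it stands on the allene. The forecaster concluded that these effects should roughly cancel.

And the overall energy? The forecaster reasoned that trading a carbon-oxygen single bond and a carbon-carbon pi bond for a carbon-carbon single bond and a carbonyl pi bond should pay off strongly. It expected the move from alkyne to allene to take some of that back, and it expected the loss of the oxygen-bearing alkyne to take back a further share.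

Before any energy, fix the convention: unless something else is named, an energy here is an electronic energy at ωB97M-V/def2-TZVP on geometries from B3LYP-D3(BJ)/def2-SVP in the gas phase, and a barrier is counted from the reactant at its lowest located minimum. What does the saddle point cost? The calculation gives a 28.3 kcal/mol barrier in electronic energy above the reactant at its lowest located minimum at ωB97M-V/def2-TZVP//B3LYP-D3(BJ)/def2-SVP in the gas phase. The blind forecast of 27.0 kcal/mol for the barrier in electronic energy above the reactant at its lowest located minimum at ωB97M-V/def2-TZVP//B3LYP-D3(BJ)/def2-SVP in the gas phase was 1.3 kcal/mol too low, which counts as a hit.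

Where else can you start the count? The path's own starting point brings a 26.4 kcal/mol barrier in electronic energy above the minimum at the reactant end of the path at ωB97M-V/def2-TZVP//B3LYP-D3(BJ)/def2-SVP in the gas phase.

What happens if you keep the geometries and change the method? On the geometries optimised at B3LYP-D3(BJ)/def2-SVP, the saddle point's and those of the minima on both sides, the barrier in electronic energy above the reactant at its lowest located minimum in the gas phase comes to 24.0 kcal/mol at B3LYP-D3(BJ)/def2-SVP, 24.5 kcal/mol at PBE0-D3(BJ)/def2-TZVP, 28.9 kcal/mol at ωB97X-D/def2-TZVP and 28.3 kcal/mol at ωB97M-V/def2-TZVP. How far does each change reach? In electronic energy in the gas phase, the change from B3LYP-D3(BJ)/def2-SVP to PBE0-D3(BJ)/def2-TZVP//B3LYP-D3(BJ)/def2-SVP moves the barrier, counted from the reactant at its lowest located minimum, by 0.5 kcal/mol, which counts as about the same. And the other change? In electronic energy in the gas phase, the change from B3LYP-D3(BJ)/def2-SVP to ωB97X-D/def2-TZVP//B3LYP-D3(BJ)/def2-SVP raises the barrier, counted from the reactant at its lowest located minimum, by 4.9 kcal/mol.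

Where does the step lead? The path has a reaction energy in electronic energy between the minima at the two ends of the path at ωB97M-V/def2-TZVP//B3LYP-D3(BJ)/def2-SVP in the gas phase that comes to -25.8 kcal/mol. You also get a reaction energy in electronic energy between the minima at the two ends of the path at B3LYP-D3(BJ)/def2-SVP in the gas phase that comes to -26.5 kcal/mol. The molecules give a reaction energy in electronic energy between the separate, relaxed molecules of the two sides at ωB97M-V/def2-TZVP//B3LYP-D3(BJ)/def2-SVP in the gas phase that comes to -25.2 kcal/mol. The blind forecast of -16.0 kcal/mol for the reaction energy in electronic energy between the separate, relaxed molecules of the two sides at ωB97M-V/def2-TZVP//B3LYP-D3(BJ)/def2-SVP in the gas phase was 9.2 kcal/mol too high.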